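`C[C:9](C)([NH2:5])[C@@H:4](O)[CH:6]=O`

Two methyl groups and an amino group, with N5 as its nitrogen, sit on C9, while a hydroxyl group, one hydrogen and the aldehyde carbon C6 sit on the neighbouring C4, a stereocentre, in the reaction `C[C:9](C)([NH2:5])[C@@H:4](O)[CH:6]=O>>C[C:9](C)=[CH:4]O.O=[CH:6][NH2:5]`. The class of this step gathers steps that start from one molecule, drawn from two public data sets and recomputed at one level, in each of which, as here, a carbon-nitrogen bond forms, a carbon-carbon bond breaks, a carbon-nitrogen bond breaks and a carbon-carbon single bond becomes a double bond. The sorting looks at the changing bonds and at which of them share an atom, at nothing beyond in the molecule; the members hold up to 10 non-hydrogen atoms. The reactant is an open-chain amino hydroxy aldehyde in which N5 is bonded to C9, C9 to C4 and C4 to C6: a run of four atoms with N5 and C6 at its ends. C9 carries no hydrogen, C4 carries one, C6 carries one hydrogen and its doubly bonded oxygen, and N5 carries two hydrogens. The new bond N5-C6 forms between the amino nitrogen and the aldehyde carbon. C9-N5 breaks, which takes the amino group off C9. C4-C6 breaks, which takes the aldehyde carbon off C4. C9-C4 rises to a double bond. At the saddle point, N5, C9, C4 and C6 form a ring of four atoms. The products are the enol `C[C:9](C)=[CH:4]O`, whose new double bond joins C9, bearing its two methyl groups, to C4, bearing hydroxyl and hydrogen and no longer a stereocentre, and formamide `O=[CH:6][NH2:5]`, in which C6 now bears N5 in place of C4. The two barriers told here count from the minimum at the reactant end of the path; in this class one molecule passes through the saddle point; all at B3LYP-D3(BJ)/def2-SVP, geometries and harmonic frequencies too, as an ideal gas at 298.15 K and 1 atm. From electronic to Gibbs free energy a barrier adds three changes: zero-point energy, thermal enthalpy, and entropy times minus the temperature. This step's barrier goes from 48.3 kcal/mol in electronic energy to 47.2 kcal/mol in free energy: by -1.1 kcal/mol. Over 387 counted steps of the class: a median correction of -1.9 kcal/mol, -3.4 kcal/mol to -0.8 kcal/mol for four in five; this step's correction lies inside that range. With 1.9 kcal/mol taken off, the electronic barrier met the barrier in free energy within 1.5 kcal/mol in at least four of five counted steps; the same serves for a further step of the class. 48.3 kcal/mol less 1.9 kcal/mol leaves 46.4 kcal/mol; computed: 47.2 kcal/mol; the gap, 0.8 kcal/mol, lies inside the margin.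

How often such an estimate holds was counted on some computed cases of the class; for further cases it may hold less often.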